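Look at the two partners as drawn, and begin with what sits on the atoms that are going to react: `COC(=O)O[c:1]1nc[cH:6][n:8][n:4]1` and `COCC[C:2]#[CH:7]`. In the ring, C1 carries the oxygen of the methyl carbonate group, and its neighbour N4 is bonded to N8. N8 is bonded to C6, and C6 carries a hydrogen. C1 and C6 stand opposite each other in the ring, with N4 and N8 between them on one side. What about the alkyne? C2 carries the chain that ends in a methoxy group, and C7 carries a hydrogen. So the two ends of the triple bond carry different groups.

Now you can see the whole change: `COC(=O)O[c:1]1nc[cH:6][n:8][n:4]1.COCC[C:2]#[CH:7]>>COCC[c:2]1[cH:6]cn[c:1](OC(=O)OC)[cH:7]1.[N:8]#[N:4]`. Which bonds does that ask for? C1-C7 forms and C6-C2 forms, which ties both alkyne carbons into the ring. C1-N4 breaks and N8-C6 breaks, which frees N4 and N8 as `N#N`. The carbonate group stays on C1, and the chain stays on C2. The ring of `COCCc1ccnc(OC(=O)OC)c1` has six members, and one of them is a nitrogen.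

As drawn, from left to right, this step is a Diels-Alder reaction of a triazine or pyridazine with an alkyne in which dinitrogen leaves in the same kinetic step. From the saddle point the path followed at this level leads down to the aromatic ring and dinitrogen and passes the bicyclic adduct's geometry without stopping at a minimum.

The saddle point and the minima on both sides were optimised at B3LYP-D3(BJ)/def2-SVP. You then take M06-2X/6-31G(d) and PBE0-D3(BJ)/def2-TZVP as single points on those geometries. That leaves two open questions for you. What does going to each of these levels do to the barrier? And how high is the barrier at each level? You need one convention in hand here: what follows is electronic energy at B3LYP-D3(BJ)/def2-SVP in the gas phase wherever nothing else is named, with each barrier counted from the separated molecules.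

Take the shifts in turn, beginning with the change to the Minnesota level. With B3LYP-D3(BJ)/def2-SVP as the reference, M06-2X/6-31G(d)//B3LYP-D3(BJ)/def2-SVP moves the barrier, counted from the separated molecules, by no more than 0.6 kcal/mol, which counts as about the same, in electronic energy in the gas phase. Now the remaining single point: with B3LYP-D3(BJ)/def2-SVP as the reference, PBE0-D3(BJ)/def2-TZVP//B3LYP-D3(BJ)/def2-SVP moves the barrier, counted from the separated molecules, by no more than 0.4 kcal/mol, which counts as about the same, in electronic energy in the gas phase.

And the barriers themselves? With the saddle point and the minima on both sides kept as optimised at B3LYP-D3(BJ)/def2-SVP, the barrier in electronic energy above the separated molecules in the gas phase comes to 20.5 kcal/mol at B3LYP-D3(BJ)/def2-SVP, 21.1 kcal/mol at M06-2X/6-31G(d) and 20.9 kcal/mol at PBE0-D3(BJ)/def2-TZVP.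

Now turn to the two ends of the step. What lies between the starting molecules and the products? For the geometry's own level, the calculation finds a -100.9 kcal/mol reaction energy in electronic energy between the separate, relaxed molecules of the two sides at B3LYP-D3(BJ)/def2-SVP in the gas phase. Next comes a -102.5 kcal/mol reaction energy in electronic energy between the separate, relaxed molecules of the two sides at M06-2X/6-31G(d)//B3LYP-D3(BJ)/def2-SVP in the gas phase. Then comes a -100.0 kcal/mol reaction energy in electronic energy between the separate, relaxed molecules of the two sides at PBE0-D3(BJ)/def2-TZVP//B3LYP-D3(BJ)/def2-SVP in the gas phase.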